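`COC(OC)[C@H:2]1[O:1][C:3](=O)[C:5]1(C)C`

Which of the bonds C5-C3, C2-O1, C5-C2 and O1-C3 have to be broken or made in `COC(OC)[C@H:2]1[O:1][C:3](=O)[C:5]1(C)C>>COC(OC)[CH:2]=[C:5](C)C.O=[C:3]=[O:1]`?

As drawn, from left to right, this step is a loss of carbon dioxide from a beta-lactone ([2+2] cycloreversion to an alkene).

What is the molecule on the left? It is `COC(OC)[C@H:2]1[O:1][C:3](=O)[C:5]1(C)C`, a four-membered ring of O1, C2, C5 and C3, in which C3 is the carbonyl carbon of the lactone and carries a doubly bonded oxygen outside the ring.

What sits at the ring carbons? C5 bears two methyl groups. C2 bears one hydrogen and a dimethoxymethyl group, a carbon with two methoxy groups and a hydrogen of its own, and C2 is drawn with a defined configuration.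

Which bonds are gone on the right? C5-C3 breaks, and C2-O1 breaks. These two ring bonds share no atom.

Which bonds are new? No bond joins atoms that were apart on the left. C5-C2 rises to a double bond. O1-C3 rises to a double bond.

What stands on the right, then? One product is `COC([CH:2]=[C:5](C)C)OC`, an open-chain alkene with C2 and C5 as its double-bonded carbons, and C2 is no longer a stereocentre. The other is `O=[C:3]=[O:1]`, carbon dioxide, made up of C3, O1 and the former carbonyl oxygen.

Reaction energies are differences between the separate, relaxed molecules of the two sides; the two levels differ in how the energy is computed, not in the structures: the geometries are those of B3LYP-D3(BJ)/def2-SVP; the energies are electronic, in the gas phase.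

This step's reaction energy is -7.5 kcal/mol at B3LYP-D3(BJ)/def2-SVP and -6.5 kcal/mol at ωB97M-V/def2-TZVP; that is a shift of +1.0 kcal/mol.

Among the 172 steps counted for this class, the median shift is +1.2 kcal/mol and eight of ten fall between +0.3 kcal/mol and +1.7 kcal/mol; this step is among those counted and lies inside that span.

Given a further step of the class, the reaction energy at ωB97M-V/def2-TZVP is estimated as the one at B3LYP-D3(BJ)/def2-SVP plus 1.2 kcal/mol, with a margin of 0.9 kcal/mol (how far that span reaches from its median); it is the shift's spread that the margin measures: how near either level comes to the true value is another matter.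

Worked on this step, -7.5 kcal/mol plus 1.2 kcal/mol makes -6.3 kcal/mol, where ωB97M-V/def2-TZVP gives -6.5 kcal/mol, a gap of 0.2 kcal/mol, inside the margin.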